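The bonds to be made and broken in the reaction `Fc1ccc([C:2]2=[CH:5][CH:3]=[CH:6][C@@H:8]2[SiH3:4])cc1>>Fc1ccc([C@@:2]2([SiH3:4])[CH:5]=[CH:3][CH:6]=[CH:8]2)cc1` are these: Si4-C2 forms and Si4-C8 breaks. As drawn, from left to right, this step is a [1,5]-sigmatropic shift of a silyl group around a cyclopentadiene ring. The reactant holds a ring of five carbon atoms, running C2, C5, C3, C6, C8 and back to C2, and C8 and C2 are neighbours in that ring. Two double bonds stand in the ring, C2-C5 and C3-C6, and the single bond C5-C3 joins them. C8 is the one saturated ring atom. It bears a hydrogen and the silyl group, whose silicon atom Si4 carries three hydrogens. Its other two substituents are the ring atoms C2 and C6, and these four different neighbours make C8 a stereocentre. C2 carries the para-fluorophenyl group, a benzene ring with the fluorine atom opposite the point of attachment. C5, C3 and C6 each bear one hydrogen. Si4 leaves C8 and attaches to C2, the ring neighbour that carries the para-fluorophenyl group: Si4-C8 breaks and Si4-C2 forms in the same step. The ring bonds answer in turn. C2-C5 drops to a single bond, and so does C3-C6. C5-C3 rises to a double bond, and so does C8-C6. The saturated ring atom of the product is C2, which now bears the silyl group and the para-fluorophenyl group, while C8 keeps its hydrogen as its one substituent outside the ring. The three hydrogens on Si4 and the whole para-fluorophenyl group stand outside the list of changing bonds. Gas phase, electronic energies, barriers from the reactant at its lowest located minimum; the geometries come from B3LYP-D3(BJ)/def2-SVP. +0.6 kcal/mol: by so much this step's barrier moves from M06-2X/def2-TZVP, 13.9 kcal/mol, to ωB97M-V/def2-TZVP, 14.5 kcal/mol. Among the 212 steps of its class computed alike the median move is +1.0 kcal/mol; between +0.7 kcal/mol and +1.1 kcal/mol lie eight of ten: this step lies under the lower end of that span. What to allow for on a next step of this class computed alike: 0.3 kcal/mol around the barrier at M06-2X/def2-TZVP with the class's median added, as in eight of ten or more of these steps. Held against this step: the sum, 14.9 kcal/mol, lies 0.4 kcal/mol from the barrier at ωB97M-V/def2-TZVP, 14.5 kcal/mol: outside the allowance.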